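Let us start with what sits on the reacting atoms. Here is the step as we draw it on the board: `O=[S@@:3](c1cc(F)cc(F)c1)[O:5][CH2:9][C:7]#[CH:4]>>O=[S@:3](c1cc(F)cc(F)c1)([CH:4]=[C:7]=[CH2:9])=[O:5]`. On the left, S3 carries an oxo oxygen, an aryl ring with two fluorines, and O5. From O5 we walk on to the methylene carbon C9, then to C7, and C7 is triple-bonded to the terminal carbon C4, which holds one hydrogen. On the right, the same sulfur holds C4 directly, O5 has become a second oxo oxygen, and C4, C7 and C9 make up an allene chain.

So we can read off what has to change. C4-S3 forms and C9-O5 breaks. O5-S3 rises to a double bond, and so does C7-C9. C4-C7, a triple bond on the left, is drawn double on the right. The step drawn here, read from left to right, is a [2,3] rearrangement of a propargyl sulfinate to an allenyl sulfone.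

The saddle point and the minima on both sides are optimised at B3LYP-D3(BJ)/def2-SVP, and at that saddle point the reacting atoms form a ring of five atoms. Every other level here is a single point on those structures. How high is the saddle point? What does each of the other levels give for it? One line goes on the board before any energy: the level is B3LYP-D3(BJ)/def2-SVP in the gas phase and the energies are given in electronic energy, unless something else is named; a barrier is counted from the reactant at its lowest located minimum. Now we can write the barriers side by side: on the geometries optimised at B3LYP-D3(BJ)/def2-SVP, the saddle point's and those of the minima on both sides, the barrier in electronic energy above the reactant at its lowest located minimum in the gas phase comes to 33.1 kcal/mol at B3LYP-D3(BJ)/def2-SVP, 32.5 kcal/mol at B3LYP/6-31G(d) and 28.5 kcal/mol at ωB97M-V/def2-TZVP.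

We turn to the two ends of the path, sulfinate against sulfone. For the level of the geometries, we write down a reaction energy in electronic energy between the separate, relaxed molecules of the two sides at B3LYP-D3(BJ)/def2-SVP in the gas phase that comes to -1.6 kcal/mol. Next on the board comes a reaction energy in electronic energy between the separate, relaxed molecules of the two sides at B3LYP/6-31G(d)//B3LYP-D3(BJ)/def2-SVP in the gas phase that comes to -5.1 kcal/mol. The third line carries a reaction energy in electronic energy between the separate, relaxed molecules of the two sides at ωB97M-V/def2-TZVP//B3LYP-D3(BJ)/def2-SVP in the gas phase that comes to -13.9 kcal/mol.

Back to the saddle point, and we take the levels in the same order, each against the level of the geometries. For the first of them, set against B3LYP-D3(BJ)/def2-SVP, B3LYP/6-31G(d)//B3LYP-D3(BJ)/def2-SVP moves the barrier, counted from the reactant at its lowest located minimum, by 0.6 kcal/mol, which counts as about the same, both in electronic energy in the gas phase. We close the board with the remaining one: set against B3LYP-D3(BJ)/def2-SVP, ωB97M-V/def2-TZVP//B3LYP-D3(BJ)/def2-SVP lowers the barrier, counted from the reactant at its lowest located minimum, by 4.6 kcal/mol, both in electronic energy in the gas phase.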